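`CN(C)c1cc2[nH]c(Cc3ccccc3)nc2c[c:4]1[NH:3][C:6](=[O:1])[c:2]1ccc(C(C)(C)C)cc1`

On the carbonyl carbon C6 we find O1 and the aromatic carbon C2, which opens a benzene ring with a tert-butyl group at its far end. On the nitrogen N3 we find H3 and the aromatic carbon C4, which belongs to the benzene half of a benzimidazole, and the ring carbon beside C4 carries a dimethylamino group. Further out, the imidazole half of that ring system holds a benzyl group on the carbon between its ring nitrogens. We draw the whole molecule on the board. `CN(C)c1cc2[nH]c(Cc3ccccc3)nc2c[c:4]1[NH:3][C:6](=[O:1])[c:2]1ccc(C(C)(C)C)cc1` Behind the energies and coordinates stands OrbMol v2, which is a neural network potential. We take C6-N3 as the axis and let everything else follow. The step is a turn around the carbon-nitrogen bond of an N-aryl amide. The drawing is silent on the path, and we write our questions beside it. Which neighbour of N3 keeps O1 company at each stage? How far round does the axis carry H3 and C4? What happens to the bond C6-N3 itself on the way, and does N3 keep its shape or fold? Do the bonds on either side of the axis stay still? And what does the whole trip cost in energy, going and coming back? Now the board fills in. The side of O1 is held by C4 before the turn and by H3 after the turn. The torsion angle O1-C6-N3-C4 moves from about 0° through -59° at the saddle point to about -170°. The torsion angle O1-C6-N3-H3 reads 65° at the saddle, against about 175° before the turn and about 20° after the turn. We sketch the top of the path next: at the saddle point both groups on N3 lean toward O1, one on each face of the carbonyl plane. Now we look at the axis itself. C6-N3 passes from 1.36 Å through 1.44 Å at the saddle to 1.37 Å. The total of the bond angles around N3 moves from 360° through about 335° at the saddle point to 360°. The carbonyl group and its link to the ring come next. C6-O1 goes from 1.22 Å through 1.21 Å at the saddle to 1.22 Å. C6-C2 is 1.50 Å before the turn, 1.49 Å in the transition state and 1.50 Å after the turn. Then we look outward from the axis. C4-N3 turns as well on the way, and a turn about C6-C2 comes with the motion. OrbMol v2 imitates ωB97M-V/def2-TZVPD. With that in mind we open the energy column on the board. The measure is gas-phase electronic energy, from the starting minimum. Going up, we climb a 13.9 kcal/mol barrier. One initial conformer stands behind the barrier. The step ends 5.6 kcal/mol above its start. We write down 8.3 kcal/mol for the reverse step as well. Only one of the two paths over the top was followed.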